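Student: When `C=[S+][O-]` adds to `C/C=C\c1ccncc1`, which carbon does each end of the first molecule take, and how high are the barriers?

Tutor: Let us begin with what the drawings show. In `[CH2:2]=[S+:5][O-:8]` the methylene end, C2, is bonded to S5, and S5 carries O8. C2 and O8 are the two outer atoms of that three-atom unit. In `C/[CH:6]=[CH:7]\c1ccncc1` the double bond runs between C6 and C7. C6 carries the methyl group and C7 carries the pyridine ring, and these two groups stand cis across the double bond.

Two bonds form on every path, one from C2 and one from O8. Meanwhile C2-S5 drops to a single bond, and so does C6-C7. The drawn product is a five-membered ring of C2, S5, O8 and the two alkene carbons. The fork lies in the pairing. C2 can bond to C6 while O8 bonds to C7, giving `C[C@H:6]1[CH2:2][S:5][O:8][C@H:7]1c1ccncc1`, or C2 can bond to C7 while O8 bonds to C6, giving `C[C@@H]1OSC[C@@H]1c1ccncc1`. The names of the paths say whether the methyl-bearing carbon ends up at carbon or at oxygen. Each pairing goes by an endo and by an exo transition state, which makes four paths with the same bonds in each pairing.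

What would one expect from the structures alone? The forecaster reasoned that the pyridine ring would draw electron density toward C7 and that C6 would then be the carbon most receptive to attack by C2. The forecaster thought that C2 would be the nucleophilic end of its molecule, probably mistakenly, since in a sulfine that end is usually the oxygen. The forecaster also supposed that any positive character at C7 should spread into the pyridine ring, and that O8 should therefore bond there, but the premise is probably mistaken, as this electron-poor ring stabilises positive charge poorly. The forecaster expected that both paths with the methyl-bearing carbon at carbon would lie below both paths with it at oxygen. An endo approach should bring the pyridine ring near the sulfur-oxygen part of the other molecule, and that contact should be attractive. The forecaster expected that endo would lie below exo within each pairing.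

Energies are given in electronic energy at ωB97M-V/def2-TZVP//B3LYP-D3(BJ)/def2-SVP in the gas phase, unless something else is named, and a barrier is counted from the separated molecules. On the ranking of the four paths, the blind forecast that the barriers would rise in the order the endo methyl-bearing carbon at carbon path, the exo methyl-bearing carbon at carbon path, the endo methyl-bearing carbon at oxygen path and the exo methyl-bearing carbon at oxygen path does not hold: in rising order of the barrier in electronic energy above the separated molecules at ωB97M-V/def2-TZVP//B3LYP-D3(BJ)/def2-SVP in the gas phase: the endo methyl-bearing carbon at oxygen path, 19.1 kcal/mol, and the exo methyl-bearing carbon at oxygen path, 19.6 kcal/mol, and the endo methyl-bearing carbon at carbon path, 20.1 kcal/mol, about the same; the exo methyl-bearing carbon at carbon path, 21.7 kcal/mol.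

Now we can follow the paths to their saddle points. Here the charges are IAO charges and the bond orders are of Wiberg's kind, in the IAO basis, at B3LYP-D3(BJ)/def2-SVP. In the calculation, the transition state is early in all four paths.

Take the pairing that joins C2 to C6. Its endo form shows 2.12 Å for C2-C6 and 2.42 Å for O8-C7 at the transition state of the endo methyl-bearing carbon at carbon path, and at the transition state of the endo methyl-bearing carbon at carbon path, C2-C6 is further along than O8-C7. Its exo form shows 2.13 Å for C2-C6 and 2.39 Å for O8-C7 at the transition state of the exo methyl-bearing carbon at carbon path, and at the transition state of the exo methyl-bearing carbon at carbon path, O8-C7 is less advanced than C2-C6.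

Now take the pairing that joins C2 to C7. The optimised endo structure has 2.23 Å for C2-C7 and 2.19 Å for O8-C6 at the transition state of the endo methyl-bearing carbon at oxygen path, and C2-C7 and O8-C6 are about equally far along at the transition state of the endo methyl-bearing carbon at oxygen path. The optimised exo structure has 2.23 Å for C2-C7 and 2.14 Å for O8-C6 at the transition state of the exo methyl-bearing carbon at oxygen path, and C2-C7 and O8-C6 are about equally far along at the transition state of the exo methyl-bearing carbon at oxygen path.

Back to the barriers of that second pairing. The barrier in electronic energy above the separated molecules at ωB97M-V/def2-TZVP//B3LYP-D3(BJ)/def2-SVP in the gas phase of the exo methyl-bearing carbon at oxygen path and that of the endo methyl-bearing carbon at oxygen path lie 0.5 kcal/mol apart, which counts as about the same, and the endo methyl-bearing carbon at oxygen path and the exo methyl-bearing carbon at oxygen path lie too close to name a winner. Across all four paths the calculation has a range of 2.6 kcal/mol between the lowest and the highest value of the barrier in electronic energy above the separated molecules at ωB97M-V/def2-TZVP//B3LYP-D3(BJ)/def2-SVP in the gas phase in the series.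

The charges on the two alkene carbons can be set side by side as well. The endo form of the C2-C6 pairing has C6 with a charge of -0.12 e at the transition state of the endo methyl-bearing carbon at carbon path and C7 with a charge of -0.08 e. Its exo form has C6 with a charge of -0.12 e at the transition state of the exo methyl-bearing carbon at carbon path and C7 with a charge of -0.09 e. The endo form of the C2-C7 pairing has C7 with a charge of -0.16 e at the transition state of the endo methyl-bearing carbon at oxygen path and C6 with a charge of -0.03 e. Its exo form has C7 with a charge of -0.17 e at the transition state of the exo methyl-bearing carbon at oxygen path and C6 with a charge of -0.02 e.

As for the two ring products, in rising order of the reaction energy in electronic energy between the separate, relaxed molecules of the two sides at ωB97M-V/def2-TZVP//B3LYP-D3(BJ)/def2-SVP in the gas phase: the endo methyl-bearing carbon at oxygen path, -38.2 kcal/mol, and the exo methyl-bearing carbon at oxygen path, -38.2 kcal/mol, about the same; the endo methyl-bearing carbon at carbon path, -36.5 kcal/mol, and the exo methyl-bearing carbon at carbon path, -36.5 kcal/mol, about the same.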